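Bonds to make and break in `C[C:9](=[O:8])[CH:5]=[C:7]=[O:6].FC(F)(F)[C:2]#[CH:1]>>C[c:9]1[o:8][c:2](C(F)(F)F)[cH:1][c:7](=[O:6])[cH:5]1`: O8-C2 and C7-C1 form, and every other change is a change of bond order. The step drawn here, read from left to right, is a [4+2] cycloaddition of an alpha-oxoketene with an alkyne to a 4H-pyran-4-one.

Notes on who is who, so I can rebuild this from the drawings alone. The alpha-oxoketene is `C[C:9](=[O:8])[CH:5]=[C:7]=[O:6]`. Reading along its chain: a methyl group on C9, C9 doubly bonded to the ketone oxygen O8 and singly bonded to C5, C5 carrying one hydrogen and doubly bonded to C7, and C7 doubly bonded to O6. The four atoms O8, C9, C5 and C7 make up a chain, with the ketone oxygen O8 at one end and the ketene carbon C7 at the other. The alkyne is `[CH:1]#[C:2]C(F)(F)F`: C1 is the terminal carbon with its one hydrogen, C2 is the internal carbon bearing the trifluoromethyl group, and a triple bond joins the two.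

Pairing of the ends: O8 goes to C2, and C7 goes to C1. The oxygen end of the chain picks up the alkyne carbon with the trifluoromethyl group, and the ketene carbon picks up the alkyne carbon with the hydrogen. The two new bonds close the ring of the product `C[c:9]1[cH:5][c:7](=[O:6])[cH:1][c:2](C(F)(F)F)[o:8]1`. Walking round it gives O8, C2, C1, C7, C5, C9 and back to O8: six ring atoms, five carbons and one oxygen.

Bond by bond around that ring: O8-C9 drops to a single bond, C9-C5 rises to a double bond, C5-C7 drops to a single bond, and C2-C1 goes from triple to double. O6 stays on C7 as the ring ketone oxygen, drawn as a carbonyl on both sides of the arrow. No bond breaks outright in this step.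

What stands at the reacting atoms: C2 carries the trifluoromethyl group, C1 a hydrogen, and C7 its oxygen O6. O8 carries no substituent of its own, but its neighbour C9 keeps the methyl group, and C5, next to C7, keeps its hydrogen. In the product, O8 is flanked by the carbons with the methyl and trifluoromethyl groups, and C7 is flanked by the two ring carbons with hydrogens.

Counted from the complex of the two partners, the energies are electronic, at B3LYP-D3(BJ)/def2-SVP in the gas phase; how far a bond has come is measured by the share made of its change in Wiberg bond order from end to end of the path. This step's barrier is 20.5 kcal/mol and its reaction energy -60.8 kcal/mol. The saddle point has O8-C2 at 2.10 Å (bond order 0.22) and C7-C1 at 2.20 Å (bond order 0.26). 22%: so far, on the mean, the two forming bonds have come at the saddle point; over 286 steps of the class, computed alike, the median is 24%, and the middle eight tenths run from 15% to 27%: this step lies inside that span. Cut in two at their median reaction energy, -58.4 kcal/mol, these steps part so: the more downhill half has its saddle points at a median of 23%, the other half at 25%: in this class the bonds have come less far at the saddle points of the more downhill steps; this step is of the more downhill half. Beside two other classes computed alike, from the most downhill on, each with its median reaction energy and the median of how far the bonds have come at its saddle points: this step's class, 286 steps: -58.4 kcal/mol, 24%; a 1,3-dipolar cycloaddition of an azimine to an alkene, 212 steps: -29.1 kcal/mol, 38%; a four-centre beta-elimination of a 2-substituted ethylsilane, 89 steps: -6.9 kcal/mol, 54%. In 0 of every 100 steps of this step's class the bond that stands in O8-C2's place is further along at the saddle point than the one in C7-C1's, in 66 the other way round; in 34 the two are level or no call can be made; for this step no call can be made. A next step of this step's class has 9 points to allow for around the class's median: eight of ten or more of its steps keep within that; less far the more downhill that next step is.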